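`O=C(C(F)(F)F)[C:12]1=[CH:5][CH:7]=[CH:13][CH2:3][CH2:4]1.[CH:6]#[CH:10]`

A trifluoroacetyl group sits on C12 of a six-membered carbon ring, and C12 is bonded to C4, one of two adjacent methylene carbons of that ring: `O=C(C(F)(F)F)[C:12]1=[CH:5][CH:7]=[CH:13][CH2:3][CH2:4]1.[CH:6]#[CH:10]>>O=C(C(F)(F)F)[c:12]1[cH:5][cH:7][cH:13][cH:3][cH:4]1.[CH2:6]=[CH2:10]`. The step drawn here, read from left to right, is a transfer of two hydrogens from a cyclohexadiene to an alkyne, drawn as one step. The left side holds this ring ketone and ethyne. Its ring has one double bond between C12 and C5 and another between C7 and C13, with a single bond joining C5 to C7. The methylene carbons C3 and C4 close the ring: C3 is bonded to C13, and C4 to C12. Besides the hydrogen that is transferred, H3 on C3 and H4 on C4, each of these two carbons bears one further hydrogen. In ethyne, C6 and C10 are joined by a triple bond and each carries one hydrogen. The right side holds phenyl trifluoromethyl ketone and ethene. H3 passes from C3 to C6, and H4 passes from C4 to C10: H3-C3 and C4-H4 are gone on the product side, whereas H3-C6 and H4-C10 are new. The six ring carbons now form a benzene ring, in which C3 and C4 each carry one hydrogen. In ethene, C6 and C10 are joined by a double bond and each carries two hydrogens. Electronic energies in the gas phase are used throughout; a reaction energy is the difference between the separate, relaxed molecules of the two sides; both levels are run on one set of geometries, from B3LYP-D3(BJ)/def2-SVP. For this step the calculation gives a reaction energy of -47.0 kcal/mol at M06-2X/def2-TZVP and of -47.6 kcal/mol at ωB97M-V/def2-TZVP; the shift is -0.6 kcal/mol. In this class, with 46 steps counted, shifts run from -1.2 kcal/mol to -0.2 kcal/mol in eight cases of ten, with a median of -0.8 kcal/mol; among those counted, this step lies inside that span. Given a further step of the class, the class's rule gives that step's reaction energy at ωB97M-V/def2-TZVP as the one at M06-2X/def2-TZVP less 0.8 kcal/mol, allowing 0.6 kcal/mol, that span's farthest reach from its median; the margin is on the shift between the two levels alone, not on how accurate either level is; 0.6 kcal/mol of margin on a median of 0.8 kcal/mol is more than half: what carries to a further step is the direction of the shift more than its size. For this step the rule yields -47.0 kcal/mol less 0.8 kcal/mol, that is -47.8 kcal/mol; the calculation at ωB97M-V/def2-TZVP has -47.6 kcal/mol, 0.2 kcal/mol away, inside the margin; if the 0.8 kcal/mol is left out, the gap comes to 0.6 kcal/mol.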